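Which bonds have to be made and broken, atom label by atom label, in `C[C:4](/[CH:2]=[C:8](/c1cc(F)cc(F)c1)[CH:3]=[CH2:5])=[C:9]=O>>C[C:4]1=[CH:2][C:8](c2cc(F)cc(F)c2)=[CH:3][CH2:5][C:9]1=O`?

The step drawn here, read from left to right, is a six-electron ring closure of a dienylketene to a cyclohexa-2,4-dienone.

Which bond is new on the product side? C9-C5 forms. It joins the central carbon of the ketene group to the methylene end of the diene. The drawing shows no bond that breaks outright: no atom leaves its partner.

What is the molecule on the left? It is an open carbon chain with the ketene group at one end and a terminal methylene at the other. C9 carries a double bond to oxygen and a double bond to C4, and it has no hydrogen. C4 bears a methyl group and is joined to C2. C2 has one hydrogen and a double bond to C8. C8 bears a phenyl ring with fluorine atoms at both meta positions, and it is joined to C3. C3 has one hydrogen and a double bond to C5, which carries two hydrogens.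

Which drawn bonds change their order? C9-C4 drops to a single bond. C2-C8 drops to a single bond, and C3-C5 drops to a single bond. C4-C2 rises to a double bond, and C8-C3 rises to a double bond.

What is the molecule on the right? It is a ketone built on a six-membered carbon ring. The ring runs from C9 through C5, C3, C8 and C2 to C4 and back to C9. C9 is now the ketone carbon, and C5 is a ring methylene between C3 and C9.

All energies are electronic energies in the gas phase; reaction energies are differences between the minima at the two ends of the path; the geometries come from B3LYP-D3(BJ)/def2-SVP and stay the same at both levels.

From B3LYP-D3(BJ)/def2-SVP to B3LYP-D3(BJ)/def2-TZVP this step's reaction energy goes from -32.8 kcal/mol to -29.8 kcal/mol, a shift of +3.0 kcal/mol.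

Among the 67 steps counted for this class, the same change of level shifts the reaction energy by +2.7 kcal/mol in the median, by +2.2 kcal/mol to +3.1 kcal/mol in eight of ten; among those counted, this step lies inside that span.

On a further step of the class, the class's rule gives that step's reaction energy at B3LYP-D3(BJ)/def2-TZVP as the one at B3LYP-D3(BJ)/def2-SVP plus 2.7 kcal/mol; 0.5 kcal/mol is the margin, that span's farthest reach from its median; the margin is on the shift between the two levels alone, not on how accurate either level is.

This step by the rule: -32.8 kcal/mol plus 2.7 kcal/mol comes to -30.1 kcal/mol; the value computed at B3LYP-D3(BJ)/def2-TZVP is -29.8 kcal/mol, a gap of 0.3 kcal/mol, inside the margin.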